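The question is how high the barrier of the step `C1CCC(/[C:7]([CH3:2])=[CH:3]/[CH:4]=[O:1])C1>>C1CCC([C:7](=[CH2:2])/[CH:3]=[CH:4]\[OH:1])C1` lies, and what that number stands for.

H2-O1 must form and H2-C2 must break, so the hydrogen H2 leaves the methyl carbon C2 and arrives on the carbonyl oxygen O1. The chain between them runs C2, C7, C3, C4, O1, and the drawn bonds rearrange along it: C2-C7 rises to a double bond, C7-C3 drops to a single bond, C3-C4 rises to a double bond and C4-O1 drops to a single bond. The saturated ring on C7 takes no part in these drawn changes. As drawn, from left to right, this step is a [1,5] sigmatropic shift of hydrogen from a methyl group, cis to the carbonyl group, to the oxygen of an enone or enal, giving a dienol.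

Four things stay open from the structures alone. How high does the saddle point lie above the reactant? How far does that height move when the bare electronic energy gives way to other kinds of energy? From which minimum does the count begin? And where does the step end?

What follows is electronic energy at ωB97M-V/def2-TZVP on geometries from B3LYP-D3(BJ)/def2-SVP in the gas phase wherever nothing else is named, with each barrier counted from the reactant at its lowest located minimum. On that footing the calculation arrives at a barrier of 30.5 kcal/mol in electronic energy above the reactant at its lowest located minimum at ωB97M-V/def2-TZVP//B3LYP-D3(BJ)/def2-SVP in the gas phase.

Zero-point energy is the vibrational energy that a molecule keeps even in its lowest vibrational state. Reactant and saddle point each have their own share of it. Including it, the step shows a barrier of 27.9 kcal/mol in electronic energy with zero-point energy above the reactant at its lowest located minimum at ωB97M-V/def2-TZVP//B3LYP-D3(BJ)/def2-SVP in the gas phase. As a correction, going from electronic energy to electronic energy with zero-point energy at B3LYP-D3(BJ)/def2-SVP in the gas phase lowers the barrier, counted from the reactant at its lowest located minimum, by 2.6 kcal/mol.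

The thermal terms are the next layer. Enthalpy brings a barrier of 27.2 kcal/mol in enthalpy above the reactant at its lowest located minimum at ωB97M-V/def2-TZVP//B3LYP-D3(BJ)/def2-SVP in the gas phase. For the correction alone, going from electronic energy to enthalpy at B3LYP-D3(BJ)/def2-SVP in the gas phase lowers the barrier, counted from the reactant at its lowest located minimum, by 3.3 kcal/mol.

Free energy is the next kind on the way. In the harmonic treatment the step has a barrier of 28.6 kcal/mol in free energy (harmonic, 1 atm) above the reactant at its lowest located minimum at ωB97M-V/def2-TZVP//B3LYP-D3(BJ)/def2-SVP in the gas phase. The low modes can be handled differently. Treated after Grimme, they give a barrier of 28.6 kcal/mol in free energy (low modes after Grimme, 1 atm) above the reactant at its lowest located minimum at ωB97M-V/def2-TZVP//B3LYP-D3(BJ)/def2-SVP in the gas phase.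

Last comes the standard state. The harmonic treatment now carries a barrier of 28.6 kcal/mol in free energy (harmonic, 1 M) above the reactant at its lowest located minimum at ωB97M-V/def2-TZVP//B3LYP-D3(BJ)/def2-SVP in the gas phase. With the low modes after Grimme, the step carries a barrier of 28.6 kcal/mol in free energy (low modes after Grimme, 1 M) above the reactant at its lowest located minimum at ωB97M-V/def2-TZVP//B3LYP-D3(BJ)/def2-SVP in the gas phase.

One open question concerns the zero of the count. Every figure so far shares the zero named at the outset. The path itself has a minimum at its reactant end, and that is a starting point of its own. Counted from there, the step has a barrier of 29.1 kcal/mol in electronic energy above the minimum at the reactant end of the path at ωB97M-V/def2-TZVP//B3LYP-D3(BJ)/def2-SVP in the gas phase.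

Now the far end of the path, the dienol `C=C(/C=C\O)C1CCCC1`. The step has a reaction energy in electronic energy between the minima at the two ends of the path at ωB97M-V/def2-TZVP//B3LYP-D3(BJ)/def2-SVP in the gas phase that comes to 8.3 kcal/mol. The step also has a reaction energy in electronic energy between the minima at the two ends of the path at B3LYP-D3(BJ)/def2-SVP in the gas phase that comes to 9.6 kcal/mol.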